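The first reaction is drawn as `C=[C:10]([N:9]=[C:5]=O)[CH2:6]C>>C=[C:10]=[N:9][C:5](=O)[CH2:6]C`, and the second reaction as `NC[C:12]#[N:11].C[O:3][CH2:1]C>>C[O:3]/[C:12](CN)=[N:11]\[CH2:1]C`. Of the isocyanate that shifts an ethyl group within one molecule and the nitrile that takes up an ether from a separate molecule, which reaction has the higher barrier, in electronic energy and in free energy, and by how much does the gap between them change from the one kind of energy to the other?

The reactant of the first reaction is a single molecule, `C=[C:10]([CH2:6]C)[N:9]=[C:5]=O`. Its nitrogen, N9, is joined by a double bond to C5, the central carbon of the isocyanate group, and C5 in turn holds a doubly bonded oxygen. On its other side N9 is bonded to C10, a carbon that bears two other groups: a terminal methylene, joined by a double bond, and an ethyl group, joined through its own methylene carbon, C6. In the reaction the ethyl group leaves C10 and arrives at C5. The bond C6-C10 breaks and the new bond C6-C5 forms, in the same step. The two bonds to the nitrogen change in order: C10-N9 rises to a double bond and N9-C5 drops to a single bond. One bond thus forms and one breaks, and the other two change order. At the transition state C5, N9, C10 and C6 form a ring of four atoms. The terminal methylene stays doubly bonded to C10, the oxygen stays on C5, and the methyl end of the ethyl group comes along unchanged. What stands at the end is `C=[C:10]=[N:9][C:5](=O)[CH2:6]C`, again one molecule. Its carbon C10 has a double bond on each side, to the terminal methylene and to N9, which makes the group a ketenimine, and C5 has become the carbonyl carbon of a propanoyl group on that nitrogen. The isocyanate group is gone.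

The second reaction starts from two molecules. The nitrile `[N:11]#[C:12]CN` is aminoacetonitrile: a cyano group, with C12 bonded to N11 by a triple bond, on a methylene that also bears an amino group. The ether `C[CH2:1][O:3]C` is ethyl methyl ether: O3 holds a methyl group on one side and, on the other, an ethyl group through its methylene carbon, C1. Here C1-O3 breaks, C1-N11 forms and O3-C12 forms, and C12-N11 drops to a double bond. Two bonds form and one breaks. The ether is cut at one of its carbon-oxygen bonds, and its two parts go to the two ends of the cyano group: the ethyl group to N11, the methoxy group to C12. At the transition state C1, O3, C12 and N11 form a ring of four atoms. The amino group and its methylene take no part in the bonds that change, and the methyl group stays on O3. The product `C[CH2:1]/[N:11]=[C:12](/CN)[O:3]C` is one molecule, an imidate: C12 bears the methoxy group and the aminomethyl group and is doubly bonded to N11, which bears the ethyl group.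

Read side by side, the drawings share several features. In each reaction an ethyl group changes its partner, bound through its methylene carbon at both ends of the change. In each a carbon-nitrogen multiple bond in the reactant loses order, and each product holds a carbon-nitrogen double bond. They also part in several ways. The first reaction exchanges one carbon-carbon bond for another, whereas the second reaction gives up a carbon-oxygen bond and gains a carbon-nitrogen bond and a new carbon-oxygen bond. The ring of reacting atoms holds three carbons and a nitrogen in the first reaction, and two carbons, an oxygen and a nitrogen in the second reaction. Counting what enters each drawing, two molecules go into the second reaction, one into the first reaction; in neither is a hydrogen among the atoms whose bonds form or break.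

The first reaction's barriers are counted from the minimum at the reactant end of the path, the second's from the separated molecules; all stand at ωB97M-V/def2-TZVP on geometries from B3LYP-D3(BJ)/def2-SVP in the gas phase. Zero-point and thermal terms come from a frequency calculation at B3LYP-D3(BJ)/def2-SVP, at 298.15 K. For the first reaction, in kcal/mol: 91.6 in electronic energy, 88.2 with zero-point energy, 88.1 as an enthalpy, 88.8 as a free energy (harmonic, 1 atm), 88.5 as a free energy (low modes after Grimme, 1 M). The barrier of the second reaction, kind by kind, in kcal/mol: 77.1 (electronic energy), 76.4 (with zero-point energy), 76.2 (enthalpy), 88.0 (free energy, harmonic, 1 atm), 86.6 (free energy, low modes after Grimme, 1 M). The ethyl shift begins from one structure and the addition to the nitrile from two. Moving the standard state from 1 atm to 1 M lowers the free-energy barrier by 1.9 kcal/mol at 298.15 K (RT ln 24.46) where two molecules become one saddle point, as in the second reaction, and leaves it as it is where one species goes in, as in the first reaction. What is left of the last step once the standard state is set aside, -0.3 in the first reaction and +0.5 kcal/mol in the second, is the low modes' treatment after Grimme.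

For the ethyl shift set beside the addition of the ether to the nitrile, in electronic energy the first reaction's barrier is the higher by 14.5 kcal/mol, in free energy (low modes after Grimme, 1 M) by 1.9 kcal/mol: the gap has shrunk by 12.6 kcal/mol. Two drawings remain in view: one set of atoms rearranged within a molecule, and two molecules joined into one. Step by step, the first reaction's barrier less the second's changes by -2.7 with zero-point energy, by +0.1 on the way to enthalpy, by -11.1 on the way to free energy and by +1.1 kcal/mol in the last step: together -12.6 kcal/mol, from +14.5 kcal/mol in electronic energy to +1.9 kcal/mol in free energy (low modes after Grimme, 1 M). Of the four steps the step to free energy moves the gap most; what the step to free energy gives, the last step takes back in part. One molecule goes in on the isocyanate's side and two on the nitrile's, and those two become one structure at the saddle point: going from enthalpy to free energy (harmonic, 1 atm) moves the second reaction's barrier by +11.8 and the first reaction's by +0.7 kcal/mol: the second reaction's step is the higher by 11.1 kcal/mol. The isocyanate is one molecule at the start and still one structure at its saddle point. The first reaction: translation 0.0, rotation +0.1, vibrations +0.6 kcal/mol: together the step of +0.7 kcal/mol from enthalpy to free energy (harmonic, 1 atm). Nitrile and ether are two molecules at the start and one structure at their saddle point, with C1-N11 and O3-C12 forming there. The second reaction's step from enthalpy to free energy (harmonic, 1 atm), +11.8 kcal/mol, by its parts: +10.7 from translation, +5.7 from rotation, -4.6 kcal/mol from vibrations. Across the pair, one molecule against two, translation and rotation, the motion of whole molecules, move the second reaction's barrier by +16.4 and the first reaction's by +0.1 kcal/mol: in the second reaction the vibrations give back a part of what the lost motion costs. For the isocyanate and the nitrile with its ether, the step from enthalpy to free energy is the higher for the reaction from two molecules, as in 100 of 100 pairs of this kind. Where two molecules must meet, the saddle point has less freedom of motion than the separate molecules; the entropy lost, times the temperature, adds to the free-energy barrier. Taking each drawing on its own, the step that moves the barrier most is the step from electronic energy to electronic energy with zero-point energy in the first reaction (-3.4 kcal/mol) and the step from enthalpy to free energy (harmonic, 1 atm) in the second (+11.8 kcal/mol).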